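Which bonds have to be made and which broken in `C[C:10]1=[CH:6][CH2:7][S:9](=O)(=O)[CH2:2][CH:1]=[C:5]1C(=O)C(F)(F)F>>C/[C:10]([CH:6]=[CH2:7])=[C:5](\C(=O)C(F)(F)F)[CH:1]=[CH2:2].O=[S:9]=O`?

Two bonds have to break, C7-S9 and C2-S9, and every other change lies between atoms already joined. The step drawn here, read from left to right, is a cheletropic loss of sulfur dioxide from a 2,7-dihydrothiepine 1,1-dioxide to a hexa-1,3,5-triene whose middle double bond is cis along the chain. In the triene that forms, the chain runs cis through the middle double bond, so the two other groups on that bond, one of them a methyl group, stand cis to each other; whether the bond is labelled E or Z depends only on the priority ranks of its groups.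

On the left stands one molecule, a seven-membered ring with a single sulfur atom that carries two oxygen atoms. Within that ring, S9 is held by two methylene carbons, C7 and C2, and these are the two atoms it parts from. The ring's two double bonds on the left are C10-C6 and C5-C1, and each of them drops to a single bond on the right. C10-C5, the single bond that joins those two pairs of atoms, rises to a double bond. C7-C6 and C1-C2 each rise to a double bond as well, and C7 and C2 then stand as the methylene ends of an open chain of six carbon atoms. At the reacting atoms, C10 bears a methyl group and C5 bears a trifluoroacetyl group, whose carbonyl carbon carries a trifluoromethyl group. C6 and C1 each bear one hydrogen atom, and C7 and C2 each bear two on the left. On the right stand two molecules: that open triene, in which the ring is gone, and sulfur dioxide, which consists of S9 and its two oxygen atoms.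

A reaction energy here is the product side's energy less the reactant side's, taken between the separate, relaxed molecules of the two sides; the level is B3LYP-D3(BJ)/def2-SVP in the gas phase, for geometries and harmonic frequencies too; the class is one in which one molecule becomes two; free energies are for ideal gases at 298.15 K, each species at 1 atm. This step's reaction energy is 17.4 kcal/mol in electronic energy and -0.2 kcal/mol in free energy: a correction of -17.6 kcal/mol. The entropy term alone comes to -14.7 kcal/mol: two molecules move and turn freely where one did, and what was vibration is now free motion; zero-point energy and thermal enthalpy make up the other -2.9 kcal/mol of the correction. Whatever the class, over 8,144 computed steps in which one molecule becomes two, the largest with 24 non-hydrogen atoms, the median of the corrections is -15.1 kcal/mol and four in five fall between -17.1 kcal/mol and -13.3 kcal/mol; a step of an unknown class can go by this: take 15.1 kcal/mol off its electronic reaction energy, give or take 2.0 kcal/mol. That margin comes from the steps counted, most of which lose a small molecule, and does not hold for every class: many steps that split a molecule take off about 18 kcal/mol. Within the class, over 137 counted steps, the correction has its median at -18.0 kcal/mol; -18.7 kcal/mol to -17.6 kcal/mol holds four of five; this step's own correction lies at the upper end of that range. To estimate the reaction energy in free energy of a further step of this class, take 18.0 kcal/mol off its electronic reaction energy and allow 0.7 kcal/mol, as far as that range reaches from the median; the margins told here describe the correction's spread, not the reaction energy's accuracy. This step by the coarser rule: 2.3 kcal/mol, against -0.2 kcal/mol from the calculation, a gap of 2.5 kcal/mol, outside that rule's margin of 2.0 kcal/mol. By the class's rule the estimate is 17.4 kcal/mol less 18.0 kcal/mol, or -0.6 kcal/mol: a gap of 0.4 kcal/mol to the computed -0.2 kcal/mol, inside that rule's margin of 0.7 kcal/mol; here the class's rule comes nearer. This step's electronic reaction energy is better taken from ωB97M-V/def2-TZVP, which on the same geometries gives +25.1 kcal/mol. In free energy that makes +7.5 kcal/mol, which is uphill, not downhill.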